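`C/[CH:2]=N/C[C:3](=O)[OH:1]`

How high is the barrier for this ring closure, and how much does that number depend on the level of theory?

Begin with the ring of atoms in which the bonds change. At the saddle point the reacting atoms C2, C3, O1 and H2 form a ring of four atoms. To see where those atoms come from, read the reactant, `C/[CH:2]=N/C[C:3](=O)[OH:1]`. C2 is the carbon doubly bonded to nitrogen and carries H2. C3 is the carboxyl carbon, and O1 is its hydroxyl oxygen. In the same step C2-H2 breaks and C3-O1 breaks, while C3-C2 forms and O1-H2 forms. The products are `CC1=NCC1=O` and water, `O`.

The saddle point and the minima on both sides were optimised at B3LYP-D3(BJ)/def2-SVP, and every other level here is a single point on those geometries. So three questions are open. How high is the barrier at each level? What does the reaction energy come to at each level? And by how much does each single-point barrier differ from the barrier at the geometry's own level?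

Unless something else is named, an energy here is an electronic energy at B3LYP-D3(BJ)/def2-SVP in the gas phase, and a barrier is counted from the minimum at the reactant end of the path. The calculation finds a barrier in electronic energy above the minimum at the reactant end of the path at B3LYP-D3(BJ)/def2-SVP in the gas phase that comes to 84.6 kcal/mol. A single point on the same structures yields a barrier in electronic energy above the minimum at the reactant end of the path at M06-2X/def2-TZVP//B3LYP-D3(BJ)/def2-SVP in the gas phase that comes to 88.2 kcal/mol. The remaining single point gives a barrier in electronic energy above the minimum at the reactant end of the path at ωB97M-V/def2-TZVP//B3LYP-D3(BJ)/def2-SVP in the gas phase that comes to 85.5 kcal/mol.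

Now turn to the other end of the path, where the two products lie. For the step as a whole, the geometry's own level gives a reaction energy of 32.2 kcal/mol in electronic energy between the minima at the two ends of the path at B3LYP-D3(BJ)/def2-SVP in the gas phase. Next comes a reaction energy of 31.3 kcal/mol in electronic energy between the minima at the two ends of the path at M06-2X/def2-TZVP//B3LYP-D3(BJ)/def2-SVP in the gas phase. The third value is a reaction energy of 28.9 kcal/mol in electronic energy between the minima at the two ends of the path at ωB97M-V/def2-TZVP//B3LYP-D3(BJ)/def2-SVP in the gas phase.

Finally, set each single-point barrier beside the barrier at the geometry's own level, in the same order. Going from B3LYP-D3(BJ)/def2-SVP to M06-2X/def2-TZVP//B3LYP-D3(BJ)/def2-SVP, in electronic energy in the gas phase, raises the barrier, counted from the minimum at the reactant end of the path, by 3.5 kcal/mol. For the remaining single point, going from B3LYP-D3(BJ)/def2-SVP to ωB97M-V/def2-TZVP//B3LYP-D3(BJ)/def2-SVP, in electronic energy in the gas phase, moves the barrier, counted from the minimum at the reactant end of the path, by 0.9 kcal/mol, which counts as about the same.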